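`C[N:6]([C:1](c1ccncc1)=[O:7])[SiH:3](C)C`

The bonds to watch are Si3-O7 and Si3-N6, in this reaction: `C[N:6]([C:1](c1ccncc1)=[O:7])[SiH:3](C)C>>C/[N:6]=[C:1](\c1ccncc1)[O:7][SiH:3](C)C`. Si3-O7 forms, Si3-N6 breaks, N6-C1 rises to a double bond and C1-O7 drops to a single bond. Silicon carries two methyl groups and one hydrogen on both sides, N6 keeps its methyl group, and C1 keeps its six-membered ring with one ring nitrogen. As drawn, from left to right, this step is a 1,3-shift of a silyl group from nitrogen to oxygen.

The drawn structures show which bonds change, and they hold no energy. What has to be known? How high is the saddle point above the reactant, where does the product stand, and how far does each of those numbers differ from one level of theory to another? The saddle point and the minima on both sides were optimised at B3LYP-D3(BJ)/def2-SVP, and every other level named here is a single point on those structures. The level is B3LYP-D3(BJ)/def2-SVP in the gas phase and the energies are given in electronic energy, unless something else is named; a barrier is counted from the reactant at its lowest located minimum.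

What is the height of the saddle point at the geometry's own level? The calculation gives a 14.9 kcal/mol barrier in electronic energy above the reactant at its lowest located minimum at B3LYP-D3(BJ)/def2-SVP in the gas phase. And what separates the two ends of the step? Between them stands a 3.2 kcal/mol reaction energy in electronic energy between the separate, relaxed molecules of the two sides at B3LYP-D3(BJ)/def2-SVP in the gas phase. A sceptic wants to see both quantities at each of the other levels before quoting either one.

Next comes the level where the basis set alone differs from the geometry's level. For the climb to the saddle point, the step has a 13.9 kcal/mol barrier in electronic energy above the reactant at its lowest located minimum at B3LYP-D3(BJ)/6-31G(d)//B3LYP-D3(BJ)/def2-SVP in the gas phase. Its counterpart for the whole step is a 2.1 kcal/mol reaction energy in electronic energy between the separate, relaxed molecules of the two sides at B3LYP-D3(BJ)/6-31G(d)//B3LYP-D3(BJ)/def2-SVP in the gas phase.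

What happens when the functional and the basis set both differ from those of the geometry's level? That question goes to M06-2X/def2-TZVP, which brings a 14.7 kcal/mol barrier in electronic energy above the reactant at its lowest located minimum at M06-2X/def2-TZVP//B3LYP-D3(BJ)/def2-SVP in the gas phase. For the whole step it brings a 0.9 kcal/mol reaction energy in electronic energy between the separate, relaxed molecules of the two sides at M06-2X/def2-TZVP//B3LYP-D3(BJ)/def2-SVP in the gas phase. How large is the shift in the barrier? In electronic energy in the gas phase, the change from B3LYP-D3(BJ)/def2-SVP to M06-2X/def2-TZVP//B3LYP-D3(BJ)/def2-SVP moves the barrier, counted from the reactant at its lowest located minimum, by 0.2 kcal/mol, which counts as about the same.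

A further functional can be tried with that same basis set. The saddle point then carries a 14.7 kcal/mol barrier in electronic energy above the reactant at its lowest located minimum at ωB97X-D/def2-TZVP//B3LYP-D3(BJ)/def2-SVP in the gas phase. The two ends of the step are separated by a 2.9 kcal/mol reaction energy in electronic energy between the separate, relaxed molecules of the two sides at ωB97X-D/def2-TZVP//B3LYP-D3(BJ)/def2-SVP in the gas phase. What is the shift this time? In electronic energy in the gas phase, the change from B3LYP-D3(BJ)/def2-SVP to ωB97X-D/def2-TZVP//B3LYP-D3(BJ)/def2-SVP moves the barrier, counted from the reactant at its lowest located minimum, by 0.2 kcal/mol, which counts as about the same.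

One check remains: what happens if that functional is kept and the basis set is exchanged? The saddle point carries a 16.6 kcal/mol barrier in electronic energy above the reactant at its lowest located minimum at ωB97X-D/6-311+G(d,p)//B3LYP-D3(BJ)/def2-SVP in the gas phase. The whole step carries a 4.9 kcal/mol reaction energy in electronic energy between the separate, relaxed molecules of the two sides at ωB97X-D/6-311+G(d,p)//B3LYP-D3(BJ)/def2-SVP in the gas phase. Set against the geometry's own level, the last shift remains to be read. In electronic energy in the gas phase, the change from B3LYP-D3(BJ)/def2-SVP to ωB97X-D/6-311+G(d,p)//B3LYP-D3(BJ)/def2-SVP raises the barrier, counted from the reactant at its lowest located minimum, by 1.6 kcal/mol.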